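On the left of `CSC1=[CH:3][C@@H:8]2[N:7]=[N:9][C@@:1]1(C)[N:10]=[N:5]2>>CSc1[c:1](C)[n:9][n:7][cH:8][cH:3]1.[N:5]#[N:10]`, bridgehead C1 carries a methyl group and bridgehead C8 carries one hydrogen. C1 is also bonded to the alkene carbon that bears the methylthio group, and C8 is bonded to C3, the other alkene carbon, which bears one hydrogen. The step drawn here, read from left to right, is a retro-Diels-Alder loss of dinitrogen from the bicyclic adduct of an azine and an alkyne.

The starting material, `CSC1=[CH:3][C@H:8]2[N:5]=[N:10][C@:1]1(C)[N:9]=[N:7]2`, has three two-atom bridges between C1 and C8: the alkene, the N7-N9 double bond and the N10-N5 double bond. Any two of these bridges make a six-membered ring. On the right stand two molecules, the pyridazine `CSc1[cH:3][cH:8][n:7][n:9][c:1]1C` and dinitrogen `[N:5]#[N:10]`. Two bonds break, C1-N10 and N5-C8, and these are the bonds that tie N10 and N5 to the bicycle. No pair of atoms that stood apart on the left is joined on the right. N10-N5, drawn double in the adduct, is the triple bond of dinitrogen. In one way of writing the pyridazine with alternating single and double bonds, C1-N9 rises to a double bond, C8-N7 rises to a double bond and N7-N9 drops to a single bond.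

All energies are electronic energies in the gas phase; a reaction energy is the difference between the separate, relaxed molecules of the two sides; the geometries come from B3LYP-D3(BJ)/def2-SVP and stay the same at both levels. The reaction energy of this step is -60.3 kcal/mol at B3LYP-D3(BJ)/def2-SVP, -64.3 kcal/mol at B3LYP-D3(BJ)/def2-TZVP, a shift of -4.0 kcal/mol. For this class (54 counted steps), the shift has its median at -4.2 kcal/mol; -4.8 kcal/mol to -4.0 kcal/mol holds eight of ten; among those counted, this step lies at the upper end of that span. For a further step of this class, take 4.2 kcal/mol off its reaction energy at B3LYP-D3(BJ)/def2-SVP to estimate the one at B3LYP-D3(BJ)/def2-TZVP, give or take 0.6 kcal/mol (how far that span reaches from its median); that margin is on the change of level alone. Worked on this step, -60.3 kcal/mol less 4.2 kcal/mol makes -64.5 kcal/mol, against -64.3 kcal/mol at B3LYP-D3(BJ)/def2-TZVP, 0.2 kcal/mol away, inside the margin; the rule aside, 4.0 kcal/mol separates the value at B3LYP-D3(BJ)/def2-SVP from the value at B3LYP-D3(BJ)/def2-TZVP.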